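In the reaction `OC/[CH:5]=[CH:7]/[CH2:2][O:9][C:8](C(F)(F)F)=[NH:3]>>OC[C@@H:5]([NH:3][C:8](C(F)(F)F)=[O:9])[CH:7]=[CH2:2]`, which bonds change and how high is the barrier?

The bonds change in a ring of six atoms at the transition state, a chair, which runs N3, C8, O9, C2, C7, C5 and closes from C5 to N3. The reactant `[NH:3]=[C:8]([O:9][CH2:2]/[CH:7]=[CH:5]/CO)C(F)(F)F` is an open chain. Its hydroxymethyl group stands on C5, and C5 is joined by a double bond to C7. C7 carries C2, a methylene group bound to O9. O9 links to C8, which bears the trifluoromethyl group and a double bond to N3, a nitrogen with one hydrogen. The two ends of this chain of six are N3 and C5, which share no bond in the reactant. The bond that breaks lies in the middle of the chain, between O9 and C2.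

The product `[CH2:2]=[CH:7][C@@H:5](CO)[NH:3][C:8](=[O:9])C(F)(F)F` holds the same atoms, joined differently. N3 is bound to C5 and to C8, and C8 holds O9 by a double bond, so the trifluoromethyl group ends up on an amide. C2 has lost its oxygen and stands at the end of a vinyl group, with C7 and C2 joined by a double bond. C5 carries four different groups: a hydrogen, the hydroxymethyl group, the vinyl group and N3. The two double bonds of the reactant, at N3 and at C5, give way to two double bonds in the product, at O9 and at C2. The hydroxyl group and the trifluoromethyl group stand outside the six atoms and keep their bonds as drawn. The next question is the height of the barrier for this reorganisation.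

Each number in a solvent rests on single points at the gas-phase geometries, in electronic energy at B3LYP-D3(BJ)/def2-SVP, and is set against the gas phase; the barrier is counted from the minimum at the reactant end of the path; up to 0.5 kcal/mol counts as about the same. For this step the calculation gives a barrier of 28.1 kcal/mol in the gas phase. Acetonitrile lowers the barrier by 1.5 kcal/mol in the conductor-like model and lowers it by 1.8 kcal/mol in SMD. Toluene lowers the barrier by 0.8 kcal/mol in the conductor-like model and lowers it by 0.9 kcal/mol in SMD. In the conductor-like model the barrier comes out 0.7 kcal/mol lower in acetonitrile than in toluene. The charges are IAO charges. The labelled atoms are the six atoms N3, C8, O9, C2, C7 and C5 as drawn in the reaction, and at them N3-C5 forms, O9-C2 breaks, C8-O9 rises to a double bond, C2-C7 rises to a double bond, N3-C8 drops to a single bond and C7-C5 drops to a single bond. Signs aside, the labelled atoms bear about as much charge at the transition state as at the reactant end of the path. In every 100 steps computed alike whose labelled atoms bear about as much charge, signs aside, at the transition state, acetonitrile in the conductor-like model lowers the barrier in 55, raises it in 12 and leaves it about the same in 33: this step belongs to the 55 with the lower barrier; in SMD acetonitrile lowers this step's barrier.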